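`C[C@@H:3]1[N:6]=[N:9][CH2:8][CH:4]=[C:7]1Cl>>C/[CH:3]=[C:7](\Cl)[CH:4]=[CH2:8].[N:6]#[N:9]`

`C[C@@H:3]1[N:6]=[N:9][CH2:8][CH:4]=[C:7]1C1CC1>>C/[CH:3]=[C:7](\C1CC1)[CH:4]=[CH2:8].[N:6]#[N:9]`

One class holds both reactions shown: taken from left to right as drawn, either one is a retro-Diels-Alder loss of dinitrogen from a 3,6-dihydropyridazine to a diene.

Same frame in the chloro member and the cyclopropyl member: one molecule on the left, two on the right. The left-hand side is a six-membered ring with two adjacent nitrogens. Going round it: C3, N6, N9, C8, C4, C7, with a methyl group on C3. The right-hand side is dinitrogen, built from N6 and N9, plus an open-chain diene running C3, C7, C4, C8. Bond changes, told once for both members: C3-N6 breaks and C8-N9 breaks. N6-N9 goes from a double to a triple bond. C3-C7 rises to a double bond, C4-C8 rises to a double bond, and C4-C7 drops to a single bond. The one changed group is on C7: a chlorine atom in the chloro member, a cyclopropyl ring attached through one of its carbons in the cyclopropyl member. On the left, that group sits directly on an atom whose bonds change: C7 is an end of C3-C7 and of C4-C7. The group is also next to C3, an end of the breaking C3-N6. On the right, it sits on C7 as an inner carbon of the diene, between C3 and C4.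

Right-hand side less left-hand side, taken between the separate, relaxed molecules of the two sides: that is either member's reaction energy; structures are not part of the comparison: reactants and products are those of B3LYP-D3(BJ)/def2-SVP, and so are the harmonic frequencies; reaction energies are ranked with their signs, the more negative being the lower, and not ranked at 1.0 kcal/mol or less apart; the reaction energies compared come from the single level B3LYP-D3(BJ)/def2-SVP, for the gas phase; in the free energies the temperature is 298.15 K and each molecule is an ideal gas at 1 atm; one molecule ends as two in both reactions: translation and rotation are gained at the cost of vibration, a gain of entropy that the free energy counts and the electronic energy does not.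

The chloro member's reaction energy in electronic energy amounts to -33.9 kcal/mol, the cyclopropyl member's to -29.7 kcal/mol; the two differ by 4.2 kcal/mol, with the chloro member the lower.

Taken in free energy, the reaction energy is -49.0 kcal/mol in the chloro member's case and -44.7 kcal/mol in the cyclopropyl member's: the chloro member is lower in reaction energy by 4.3 kcal/mol.

The difference, the cyclopropyl member's reaction energy less the chloro member's, is what a formal exchange would cost or give: the cyclopropyl member's reaction forwards together with the chloro member's backwards.

The step from electronic energy to free energy changes the reaction energy of the chloro member by -15.1 kcal/mol and that of the cyclopropyl member by -15.0 kcal/mol; with its sign, the difference is +4.2 kcal/mol before and +4.3 kcal/mol after the change, 0.1 kcal/mol apart.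

The count for this class covers 315 pairs built from 253 reactions: one reaction energy shifts by 14.8 kcal/mol and a pair's difference by 0.4 kcal/mol (median sizes); in eight pairs out of ten the difference changes by 0.8 kcal/mol at most; a lower member is named in electronic energy in 240 pairs; in free energy that member stays lower in 216, gives way in none, and the call is too close in 24; this pair was itself counted.

If the pair is a new one of this class, carry the difference in electronic energy over unchanged; eight times out of ten the difference in free energy lies within 0.8 kcal/mol of that; the lower member stays the lower in 216 of 240 pairs that can be ranked; for a single reaction energy the median shift is 14.8 kcal/mol, two times the difference's 0.4 kcal/mol or more; the 0.8 kcal/mol reflects how the differences scatter, not how accurate the harmonic treatment is.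

This pair's own difference changes by 0.1 kcal/mol between the two settings, within the rule's 0.8 kcal/mol; the ranking is the same both times: the chloro member lies lower in electronic energy and in free energy.

How often such an estimate holds was counted on some computed cases of the class; for further cases it may hold less often.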